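`C[S@@:7](=[O:8])[S:1][CH2:2]c1c(F)c(F)c(F)c(F)c1F`

What does this thiosulfinate break into, and what margin do I keep on the barrier of a further step like it?

At the saddle point the reacting atoms form a ring of five: S1, C2, H2, O8 and S7, in that order round the ring. Let us read everything else from the structures, one at a time. The reaction as drawn is `C[S@@:7](=[O:8])[S:1][CH2:2]c1c(F)c(F)c(F)c(F)c1F>>C[S:7][OH:8].Fc1c(F)c(F)c([CH:2]=[S:1])c(F)c1F`. The step drawn here, read from left to right, is a syn elimination of a thiosulfinate over five centres, giving a thiocarbonyl compound and a sulfenic acid.

The reactant is `C[S@@:7](=[O:8])[S:1][CH2:2]c1c(F)c(F)c(F)c(F)c1F`. Its sulfur S7 carries a methyl group, a double bond to the oxygen O8 and a single bond to the other sulfur, S1, and the drawing fixes the configuration at S7. S1 is joined to C2, a methylene carbon. C2 also holds a pentafluorophenyl ring, in which five ring carbons each carry a fluorine. One of the two hydrogens on C2 is named H2, and this is the hydrogen that changes partner.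

Now the bonds. Two bonds break and one forms: H2-C2 breaks, S1-S7 breaks, and the new bond H2-O8 forms. Two further bonds change their drawn order: C2-S1 rises to a double bond, and S7-O8 drops to a single bond.

The right side holds two neutral molecules. In `C[S:7][OH:8]`, O8 now bears the former H2, and S7 has two single bonds, to the methyl carbon and to O8. In `Fc1c(F)c(F)c([CH:2]=[S:1])c(F)c1F`, C2 now bears one hydrogen, and S1 is a terminal sulfur bonded to C2 alone.

B3LYP-D3(BJ)/def2-SVP for energies, geometries and harmonic frequencies alike, an ideal gas at 298.15 K and 1 atm; in this class one molecule passes through the saddle point, and barriers count from the reactant at its lowest located minimum. A free energy of activation holds more than the electronic barrier: the changes in zero-point energy and thermal enthalpy, and the entropy change times minus the temperature. This step's barrier goes from 15.3 kcal/mol in electronic energy to 12.3 kcal/mol in free energy: by -3.0 kcal/mol. Four in five of 32 counted steps of the class show a correction from -3.8 kcal/mol to -2.8 kcal/mol, median -3.3 kcal/mol; this step's correction lies inside that range. A margin of 0.5 kcal/mol around the electronic barrier less 3.3 kcal/mol took in at least four in five of these steps: keep it for a further step. For this step the median correction gives 12.0 kcal/mol, the computed barrier 12.3 kcal/mol: a gap of 0.3 kcal/mol, inside the margin. A basis as small as def2-SVP describes oxidised sulfur poorly. B3LYP-D3(BJ)/def2-SVP puts this step's electronic barrier too low: on the same geometries ωB97M-V/def2-TZVP gives 26.2 kcal/mol.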